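I read the bonds off `CO[C@H:7]1[CH:9]=[C:5](c2ccccn2)[C:3]1=O>>CO/[CH:7]=[CH:9]\[C:5](c1ccccn1)=[C:3]=O`: C3-C7 breaks, and no new bond forms. C3, C5, C9 and C7 make a four-membered ring in the reactant. C3 carries the carbonyl oxygen, C5 the pyridine ring, C7 the methoxy group. C5-C9 is the double bond of that ring. Once C3-C7 is gone, the ring is open and the four carbons stand in a chain. I go through the remaining bonds on the drawing. C3-C5 rises to a double bond. C7-C9 rises to a double bond. C5-C9 drops to a single bond. The oxygen stays on C3.

As drawn, from left to right, this step is an electrocyclic ring opening of a cyclobutenone to a vinylketene.

That settles the drawing. Now I have questions. How high is the saddle point? What is the energy of the product against the reactant? How far do these two numbers differ from level to level?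

I fix the geometries before anything else. The saddle point and the minima on both sides were optimised at B3LYP-D3(BJ)/def2-SVP. Every other level here is a single point on those geometries. The level here is B3LYP-D3(BJ)/def2-SVP in the gas phase and the kind of energy electronic energy, save where another is named; a barrier is measured from the reactant at its lowest located minimum. The saddle point of this step stands at a barrier of 33.7 kcal/mol in electronic energy above the reactant at its lowest located minimum at B3LYP-D3(BJ)/def2-SVP in the gas phase. For the two ends, I take a reaction energy in electronic energy between the reactant and the product, each at its lowest located minimum at B3LYP-D3(BJ)/def2-SVP in the gas phase that comes to -7.5 kcal/mol.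

I start with the dispersion term. My next level leaves it out and keeps the basis set. That level is B3LYP/def2-SVP. The step there has a barrier of 35.4 kcal/mol in electronic energy above the reactant at its lowest located minimum at B3LYP/def2-SVP//B3LYP-D3(BJ)/def2-SVP in the gas phase. Its two ends come with a reaction energy in electronic energy between the reactant and the product, each at its lowest located minimum at B3LYP/def2-SVP//B3LYP-D3(BJ)/def2-SVP in the gas phase that comes to -6.9 kcal/mol. At B3LYP-D3(BJ)/def2-SVP, in electronic energy, the D3(BJ) dispersion term lowers the barrier, counted from the reactant at its lowest located minimum, by 1.7 kcal/mol.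

Now I change the basis set and stay with the same plain hybrid. The level is B3LYP/6-31G(d). The calculation arrives at a barrier of 35.7 kcal/mol in electronic energy above the reactant at its lowest located minimum at B3LYP/6-31G(d)//B3LYP-D3(BJ)/def2-SVP in the gas phase. For the ends, I note a reaction energy in electronic energy between the reactant and the product, each at its lowest located minimum at B3LYP/6-31G(d)//B3LYP-D3(BJ)/def2-SVP in the gas phase that comes to -4.0 kcal/mol. Set against B3LYP-D3(BJ)/def2-SVP, B3LYP/6-31G(d)//B3LYP-D3(BJ)/def2-SVP raises the barrier, counted from the reactant at its lowest located minimum, by 2.0 kcal/mol, both in electronic energy in the gas phase.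

I bring the dispersion term back and change the basis set once more. Here the step has a barrier of 33.2 kcal/mol in electronic energy above the reactant at its lowest located minimum at B3LYP-D3(BJ)/def2-TZVP//B3LYP-D3(BJ)/def2-SVP in the gas phase. The ends stand at a reaction energy in electronic energy between the reactant and the product, each at its lowest located minimum at B3LYP-D3(BJ)/def2-TZVP//B3LYP-D3(BJ)/def2-SVP in the gas phase that comes to -8.0 kcal/mol. Set against B3LYP-D3(BJ)/def2-SVP, B3LYP-D3(BJ)/def2-TZVP//B3LYP-D3(BJ)/def2-SVP moves the barrier, counted from the reactant at its lowest located minimum, by 0.5 kcal/mol, which counts as about the same, both in electronic energy in the gas phase.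

One level remains, and it has another name altogether. On the same geometries, I get a barrier of 38.5 kcal/mol in electronic energy above the reactant at its lowest located minimum at ωB97M-V/def2-TZVP//B3LYP-D3(BJ)/def2-SVP in the gas phase. The ends carry a reaction energy in electronic energy between the reactant and the product, each at its lowest located minimum at ωB97M-V/def2-TZVP//B3LYP-D3(BJ)/def2-SVP in the gas phase that comes to -3.4 kcal/mol. Set against B3LYP-D3(BJ)/def2-SVP, ωB97M-V/def2-TZVP//B3LYP-D3(BJ)/def2-SVP raises the barrier, counted from the reactant at its lowest located minimum, by 4.8 kcal/mol, both in electronic energy in the gas phase.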